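The bonds to be made and broken stand in the labelled reaction `CO[C@@H:3]([CH:1]=[CH2:5])[O:8][C:9](N(C)C)=[CH2:4]>>CO/[CH:3]=[CH:1]/[CH2:5][CH2:4][C:9](N(C)C)=[O:8]`: C4-C5 forms and O8-C3 breaks. As drawn, from left to right, this step is a Claisen-type [3,3]-sigmatropic rearrangement of an allyl vinyl or allyl aryl ether, sulfide or amine. The reactant is an open-chain molecule in which the oxygen O8 links two unsaturated carbon units. On one side of O8 stands C3, a stereocentre that bears a hydrogen, a methoxy group and a vinyl group made up of C1 and its methylene end C5. On the other side stands C9, which bears a dimethylamino group and a double bond to the methylene carbon C4. C3 therefore carries two oxygens, the methoxy oxygen and O8, while C9 carries the nitrogen and O8. The reacting chain runs C5, C1, C3, O8, C9, C4, with a double bond at each end, and its two methylene ends, C4 and C5, are the atoms that must join. The methoxy and dimethylamino groups lie outside this chain and stay on C3 and C9. In the same step, C9-O8 rises to a double bond, C3-C1 rises to a double bond, C4-C9 drops to a single bond and C1-C5 drops to a single bond. At the saddle point the reacting atoms form a chair ring of six atoms. The product is again an open chain: the new bond C4-C5 joins two methylene groups, C3 bears the methoxy group and a hydrogen on a double bond to C1 drawn trans, and C9 is the carbonyl carbon of a dimethylamide group. Geometries from B3LYP-D3(BJ)/def2-SVP; on them electronic energies in the gas phase, barriers from the reactant at its lowest located minimum. The barrier of this step: 16.7 kcal/mol at B3LYP-D3(BJ)/def2-SVP; 22.7 kcal/mol at ωB97M-V/def2-TZVP; the move, +6.0 kcal/mol. Its class, 2,091 steps computed alike, has a median of +6.1 kcal/mol for that change, with eight of ten from +4.8 kcal/mol to +7.6 kcal/mol: this step lies inside that span. A next step of this class computed alike: its barrier at B3LYP-D3(BJ)/def2-SVP plus the class's median, give or take 1.5 kcal/mol, is what to expect at ωB97M-V/def2-TZVP: it held in eight of ten or more of these steps. For this step too the sum came within the allowance: 22.8 kcal/mol, 0.1 kcal/mol from its barrier at ωB97M-V/def2-TZVP.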